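Read as drawn, `COC(=O)[C:4](/[CH:1]=[CH:9]/OC)=[N+:5]=[N-:8]>>COC(=O)[C:4]1=[CH:1][C@@H:9](OC)[N:8]=[N:5]1` places an ester group on C4, the carbon that also bears the diazo nitrogens N5 and N8, and a methoxy group on C9, at the other end of the vinyl unit. C1 stands between C4 and C9 and carries one hydrogen. The drawn product holds a five-membered ring of three carbons and two nitrogens. Its new bond is C9-N8, while C9-C1 and C4-N5 drop to single bonds and C1-C4 rises to a double bond. C9 is now a tetrahedral carbon that keeps its methoxy group.

The step drawn here, read from left to right, is a 1,5-electrocyclisation of a vinyldiazo compound to a 3H-pyrazole.

The forecaster reasoned that the ester group on C4 would stabilise the diazo reactant by conjugation and raise the barrier somewhat. The forecaster thought that the methoxy group on C9 would donate into the vinyl unit and ease the cationic character at C9 during ring closure. The forecaster concluded that this pairing should lower the barrier against an unsubstituted vinyl diazo compound. The forecaster reasoned that a new sigma bond made from a pi system should repay the lost conjugation of the diazo unit. The forecaster expected the step to be clearly exothermic even with a tetrahedral C9 in the product ring.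

The level is ωB97M-V/def2-TZVP//B3LYP-D3(BJ)/def2-SVP in the gas phase and the energies are given in electronic energy, unless something else is named; a barrier is counted from the minimum at the reactant end of the path. The calculation gives the ring closure a barrier of 29.1 kcal/mol in electronic energy above the minimum at the reactant end of the path at ωB97M-V/def2-TZVP//B3LYP-D3(BJ)/def2-SVP in the gas phase. As for the height of the climb, the blind forecast of 20.0 kcal/mol for the barrier in electronic energy above the minimum at the reactant end of the path at ωB97M-V/def2-TZVP//B3LYP-D3(BJ)/def2-SVP in the gas phase came out 9.1 kcal/mol too low.

The same saddle point can be quoted in other kinds of energy. Next on that ladder comes a barrier of 28.1 kcal/mol in electronic energy with zero-point energy above the minimum at the reactant end of the path at ωB97M-V/def2-TZVP//B3LYP-D3(BJ)/def2-SVP in the gas phase. The enthalpy of activation is the enthalpy difference between the saddle point and the reactant minimum, that is, the electronic energy difference with zero-point and thermal corrections included. In these terms the ring closure has a barrier of 27.5 kcal/mol in enthalpy above the minimum at the reactant end of the path at ωB97M-V/def2-TZVP//B3LYP-D3(BJ)/def2-SVP in the gas phase.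

Free energy is the next kind. The harmonic treatment yields a barrier of 29.2 kcal/mol in free energy (harmonic, 1 atm) above the minimum at the reactant end of the path at ωB97M-V/def2-TZVP//B3LYP-D3(BJ)/def2-SVP in the gas phase. With the low modes treated separately and the other standard state, the ring closure has a barrier of 28.9 kcal/mol in free energy (low modes after Grimme, 1 M) above the minimum at the reactant end of the path at ωB97M-V/def2-TZVP//B3LYP-D3(BJ)/def2-SVP in the gas phase.

The functional and basis set can be varied as well. Across the levels, the barrier in electronic energy above the minimum at the reactant end of the path in the gas phase, always with the saddle point and the minima on both sides as optimised at B3LYP-D3(BJ)/def2-SVP, comes to 29.3 kcal/mol at B3LYP-D3(BJ)/def2-SVP, 32.9 kcal/mol at M06-2X/def2-TZVP, 29.9 kcal/mol at ωB97X-D/6-311+G(d,p), 31.1 kcal/mol at ωB97X-D/def2-SVP and 29.1 kcal/mol at ωB97M-V/def2-TZVP. Set against the geometry's own level, going from B3LYP-D3(BJ)/def2-SVP to M06-2X/def2-TZVP//B3LYP-D3(BJ)/def2-SVP, in electronic energy in the gas phase, raises the barrier, counted from the minimum at the reactant end of the path, by 3.5 kcal/mol.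

The medium is the last thing varied. Going from the gas phase to the SMD (solvation model based on density) continuum model of acetonitrile at B3LYP-D3(BJ)/def2-SVP, in electronic energy, lowers the barrier, counted from the minimum at the reactant end of the path, by 2.6 kcal/mol. For the second solvent, going from the gas phase to the SMD (solvation model based on density) continuum model of toluene at B3LYP-D3(BJ)/def2-SVP, in electronic energy, lowers the barrier, counted from the minimum at the reactant end of the path, by 1.3 kcal/mol.

There remains the end of the path. The ring closure ends with a reaction energy in electronic energy between the minima at the two ends of the path at B3LYP-D3(BJ)/def2-SVP in the gas phase that comes to 8.7 kcal/mol. The calculation also returns a reaction energy in electronic energy between the minima at the two ends of the path at ωB97M-V/def2-TZVP//B3LYP-D3(BJ)/def2-SVP in the gas phase that comes to -0.9 kcal/mol. The blind forecast of -18.0 kcal/mol for the reaction energy in electronic energy between the minima at the two ends of the path at ωB97M-V/def2-TZVP//B3LYP-D3(BJ)/def2-SVP in the gas phase came out 17.1 kcal/mol too low.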